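`O=C(C(F)(F)F)[C:4](/[CH:3]=[CH:8]\[CH:7]=[CH2:1])=[CH2:6]`

Notes to self, so I can pick this one up again cold.

C4 carries the one substituent on the chain: a ketone carbonyl, whose other side is a trifluoromethyl group with its three fluorines. C4 is next to C6, one of the two atoms that end up bonded, and next to C3 on the other side. C6 and C1 are both bare methylene ends, and C3, C8 and C7 each bear one hydrogen and no group. The carbonyl carbon, its oxygen and the trifluoromethyl carbon have no labels, and none of their bonds changes.

The molecule is `O=C(C(F)(F)F)[C:4](/[CH:3]=[CH:8]\[CH:7]=[CH2:1])=[CH2:6]`. Walking the carbon chain gives C6, C4, C3, C8, C7, C1, with double and single bonds alternating, starting from a double bond at C6 and ending with one at C1: three double bonds in all. The middle double bond, between C3 and C8, is drawn cis, with C4 and C7 on the same side of it.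

What happens: the two methylene ends join, and C1-C6 forms, which closes the ring. In the same step C4-C6 drops to a single bond, C1-C7 drops to a single bond, C8-C3 drops to a single bond, C3-C4 rises to a double bond and C7-C8 rises to a double bond. No hydrogen moves.

The product is `O=C([C:4]1=[CH:3][CH:8]=[CH:7][CH2:1][CH2:6]1)C(F)(F)F`, a six-membered carbocycle with two double bonds in the ring, conjugated with each other. Going round it: C4, C3, C8, C7, C1, C6, and back to C4. C6 and C1 are now the two ring methylene carbons, side by side. The ketone and its trifluoromethyl group stay outside the ring, attached at C4, which is now a ring atom.

As drawn, this reaction is a 6 pi electrocyclic ring closure; a card of that class is counted over 39 such reactions that we have computed ourselves, each with a path that joins its two ends; all of them start from a 2-substituted hexatriene. At ωB97M-V/def2-TZVP//B3LYP-D3(BJ)/def2-SVP in the gas phase, all energies are electronic; a barrier counts from the minimum at the reactant end of the path. From 21.2 kcal/mol to 24.1 kcal/mol run the middle eight tenths of the card's barriers; the median of all is 22.8 kcal/mol. How far such an estimate carries, the members show: left out in turn and given the median of the others, they are missed by 1.0 kcal/mol on the mean; for 90% of them the estimate lies within two kcal/mol. Made without this reaction, the estimate is 22.9 kcal/mol. Computed for this reaction itself, the barrier is 20.4 kcal/mol. Against the card's middle eight tenths this barrier lies under the span's lower end. At 2.5 kcal/mol too high, the estimate's miss is larger than the card's mean error of 1.0 kcal/mol. At the saddle point, for C1-C6 eight of ten of the card's reactions have 2.27 Å to 2.29 Å, the card estimates 2.28 Å, and the calculation gives 2.28 Å. Judged by how far the bond changes have come, the transition state is early.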